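The reactant `[H]/[N:6]=[C:4](\C)[CH:8]1C[C:9]1=C` carries an imine group on a three-membered carbon ring. The imine carbon C4 bears a methyl group and is joined to the ring carbon C8. N6 holds one hydrogen. In the ring, C8 is bonded to C9 and to a methylene carbon, and C9 bears an exocyclic methylene group through a double bond. The product `C=[C:9]1C[CH:8]=[C:4](C)[NH:6]1` is a five-membered ring in which N6 is bonded to both C4 and C9 and still holds its hydrogen; the exocyclic methylene group remains on C9 and the methyl group on C4.

Setting the two structures side by side gives the bonds that must change. C9-N6 forms. C8-C9 breaks, which opens the small ring. C8-C4 rises to a double bond, and C4-N6 drops to a single bond. All four changes belong to the same step, `[H]/[N:6]=[C:4](\C)[CH:8]1C[C:9]1=C>>C=[C:9]1C[CH:8]=[C:4](C)[NH:6]1`. At the saddle point the reacting atoms N6, C4, C8 and C9 form a ring of four atoms.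

The saddle point and the minima on both sides of it were optimised at B3LYP-D3(BJ)/def2-SVP in the gas phase, and each further level enters as a single point on these structures. Two questions are open. How high is the barrier of this ring enlargement at the level of the geometries, and what does each further level make of it? By how much does each number differ from that of the geometries' own level?

As a convention for what comes next, energies are given in electronic energy at B3LYP-D3(BJ)/def2-SVP in the gas phase, unless something else is named, and a barrier is counted from the minimum at the reactant end of the path. For the barrier itself, with the saddle point and the minima on both sides kept as optimised at B3LYP-D3(BJ)/def2-SVP, the barrier in electronic energy above the minimum at the reactant end of the path in the gas phase comes to 53.4 kcal/mol at B3LYP-D3(BJ)/def2-SVP, 53.8 kcal/mol at B3LYP/def2-SVP, 58.4 kcal/mol at M06-2X/def2-TZVP and 56.2 kcal/mol at ωB97M-V/def2-TZVP.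

The reaction energies are taken in the same order of levels. The geometries' own level yields a reaction energy of -32.5 kcal/mol in electronic energy between the minima at the two ends of the path at B3LYP-D3(BJ)/def2-SVP in the gas phase. Leaving out the dispersion term results in a reaction energy of -31.9 kcal/mol in electronic energy between the minima at the two ends of the path at B3LYP/def2-SVP//B3LYP-D3(BJ)/def2-SVP in the gas phase. Next comes a reaction energy of -28.6 kcal/mol in electronic energy between the minima at the two ends of the path at M06-2X/def2-TZVP//B3LYP-D3(BJ)/def2-SVP in the gas phase. The remaining single point has a reaction energy of -30.1 kcal/mol in electronic energy between the minima at the two ends of the path at ωB97M-V/def2-TZVP//B3LYP-D3(BJ)/def2-SVP in the gas phase.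

Now the shifts of the barrier against the geometries' own level. As for the dispersion term, at B3LYP-D3(BJ)/def2-SVP, in electronic energy, the D3(BJ) dispersion term moves the barrier, counted from the minimum at the reactant end of the path, by 0.4 kcal/mol, which counts as about the same. Turning to the next level, in electronic energy in the gas phase, the change from B3LYP-D3(BJ)/def2-SVP to M06-2X/def2-TZVP//B3LYP-D3(BJ)/def2-SVP raises the barrier, counted from the minimum at the reactant end of the path, by 4.9 kcal/mol. Finally, in electronic energy in the gas phase, the change from B3LYP-D3(BJ)/def2-SVP to ωB97M-V/def2-TZVP//B3LYP-D3(BJ)/def2-SVP raises the barrier, counted from the minimum at the reactant end of the path, by 2.8 kcal/mol.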